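`CC(C)(C)C[C:7]1(F)[N:9]=[N:2]1>>CC(C)(C)C[C:7]F.[N:9]#[N:2]`

`CN(C)C(=O)C[C:7]1([F:4])[N:9]=[N:2]1>>CN(C)C(=O)C[C:7][F:4].[N:9]#[N:2]`

Taken from left to right as drawn, the one reaction is a loss of dinitrogen from a diazirine to a carbene and so is the other.

Single change between the two: one group. The tert-butyl member has a tert-butyl group where the dimethylcarbamoyl member has a dimethylcarbamoyl group.

Left-hand side of each reaction: one molecule, a three-membered ring of C7, N9 and N2, with a double bond between N9 and N2, and with a fluorine and a methylene carbon on C7. Right-hand side of each: two molecules, dinitrogen made of N9 and N2, and the carbene with its carbene centre at C7.

Bond changes, the same in both members: C7-N9 and C7-N2 break, and the ring is gone with them. N9 and N2 are joined by a triple bond on the right-hand side, one nitrogen-nitrogen bond that the left-hand side lacks.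

Where the changed group sits, on both sides of both reactions: on the methylene carbon. It is neither on an atom whose bonds change nor next to one, because the methylene carbon stands between it and C7. The atom of the group bonded to that methylene carbon is a quaternary carbon in the tert-butyl member and the carbonyl carbon in the dimethylcarbamoyl member.

Two reaction energies within 1.0 kcal/mol of each other are too close to call; otherwise the more negative one is named as the lower; the same structures, those optimised in the gas phase, are used in both media; the level B3LYP-D3(BJ)/def2-SVP and electronic energy are common to the four reaction energies; either member's reaction energy is a difference between the separate, relaxed molecules of the two sides: right-hand side less left-hand side.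

The tert-butyl member has a reaction energy of 14.0 kcal/mol in the gas phase, the dimethylcarbamoyl member one of 13.1 kcal/mol; neither is named as the lower, since 0.9 kcal/mol is too close to call.

Taken in a conductor-like polarizable continuum model of acetonitrile, the reaction energy is 12.8 kcal/mol in the tert-butyl member's case and 11.7 kcal/mol in the dimethylcarbamoyl member's: a difference of 1.1 kcal/mol, and the dimethylcarbamoyl member lies lower.

Run the dimethylcarbamoyl member's reaction forwards and the tert-butyl member's backwards, on paper: the energy of that exchange is the dimethylcarbamoyl member's reaction energy less the tert-butyl member's.

The tert-butyl member's reaction energy shifts by -1.2 kcal/mol between the gas phase and the conductor-like model of acetonitrile; the dimethylcarbamoyl member's shifts by -1.4 kcal/mol; with its sign, the difference is -0.9 kcal/mol before and -1.1 kcal/mol after the change, 0.2 kcal/mol apart.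

The count for this class covers 75 pairs built from 57 reactions: this change of medium shifts a reaction energy by 1.6 kcal/mol and the difference within a pair by 0.3 kcal/mol, median sizes; in eight pairs out of ten the difference changes by at most 0.5 kcal/mol; for the 55 pairs that can be ranked in the gas phase, the ranking in the conductor-like model of acetonitrile is the same in 53, reversed in none and too close to call in 2; this pair was itself counted.

For a pair of the class that was not counted, the difference in the gas phase serves as the estimate in the conductor-like model of acetonitrile, to within 0.5 kcal/mol eight times out of ten; the lower member stays the lower in 53 of 55 pairs that can be ranked; single reaction energies are shifted at least twice as much, 1.6 kcal/mol against 0.3 kcal/mol in the median; the accuracy of the continuum model is not what these counts test.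

In this pair the difference changes by 0.2 kcal/mol, within the rule's 0.5 kcal/mol; and a ranking is possible in the conductor-like model of acetonitrile (the dimethylcarbamoyl member lower) but not in the gas phase.

How often such an estimate holds was counted on some computed cases of the class; for further cases it may hold less often.

With the geometries unchanged, a better level, ωB97M-V/def2-TZVP, gives gas-phase reaction energies of +6.8 kcal/mol for the tert-butyl member and +6.9 kcal/mol for the dimethylcarbamoyl member. In acetonitrile, by the same solvent shifts as above, they become +5.6 kcal/mol for the tert-butyl member and +5.5 kcal/mol for the dimethylcarbamoyl member, so there the two reaction energies are too close to rank.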